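Four bonds have to change here, and the labels on the reacting atoms show which: `C[Si](C)(C)[C@H:2]1[C:1](=O)[CH:9]=[C:6]1C1OCCO1>>C[Si](C)(C)/[CH:2]=[C:6](/C1OCCO1)[CH:9]=[C:1]=O`. C1-C2 breaks, and that is the one sigma bond lost. C1-C9 rises to a double bond, C6-C2 rises to a double bond, and C9-C6 drops to a single bond. No bond forms between atoms that were unconnected, so nothing new has to be brought together.

On the left I see a cyclobutenone, a four-membered ring of carbons. C1 is the carbonyl carbon, bonded to C2 and C9. C2 holds the trimethylsilyl group and one hydrogen, and it is also bonded to C6. C6 holds the dioxolane ring, and C9 holds one hydrogen; the ring double bond joins these two. On the right the ring is gone and a chain of four carbons runs C2, C6, C9, C1. C1 now carries double bonds to its oxygen and to C9. That end of the chain is a ketene, and C2 and C6 make up an alkene.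

Count the double bonds: the left side has two, the carbonyl and C9-C6, and the right side has three, the carbonyl, C1-C9 and C6-C2. The ring is traded for the extra double bond, and no atom comes or goes, so product and reactant are isomers. In curved arrows, the electron pair of C1-C2 moves in between C2 and C6, and the pair of the old C9-C6 double bond moves in between C9 and C1, all in the same step. The silyl group stays on C2 and the dioxolane ring stays on C6. C2 is a stereocentre in the ring as drawn; in the product it is an alkene carbon. The product is drawn with the silyl group and C9 on the same side of the C6-C2 double bond.

Each number in a solvent rests on single points at the gas-phase geometries, in electronic energy at B3LYP-D3(BJ)/def2-SVP, and is set against the gas phase; the barrier is counted from the minimum at the reactant end of the path; up to 0.5 kcal/mol counts as about the same. The calculation gives this ring opening a barrier of 21.6 kcal/mol in the gas phase. Acetonitrile raises the barrier by 1.8 kcal/mol in the conductor-like model and raises it by 1.9 kcal/mol in SMD. Toluene raises the barrier by 1.0 kcal/mol in the conductor-like model and raises it by 1.2 kcal/mol in SMD. Acetonitrile leaves the barrier 0.8 kcal/mol above where toluene leaves it, both in the conductor-like model. The charges are IAO charges. The labelled atoms are C1, the carbonyl carbon, C2, the carbon bearing the silyl group, C6, the ring carbon bearing the dioxolane ring, and C9, the ring carbon with one hydrogen; at them C1-C2 breaks, C1-C9 and C6-C2 gain double-bond character, and C9-C6 drops to a single bond. Signs aside, the labelled atoms bear 0.18 e more charge at the transition state than at the reactant end of the path. Take 100 steps computed alike whose labelled atoms bear over 0.10 e more charge, signs aside, at the transition state: acetonitrile in the conductor-like model lowers the barrier in 62 of them, leaves it about the same in 21 and raises it in 17; this step is among the 17 with the higher barrier; in SMD acetonitrile raises this step's barrier.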